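Take the drawing: `c1ccc([C:2](/[CH:4]=[CH:6]/COC[CH:8]=[CH2:1])=[CH2:5])nc1>>c1ccc([C:2]2=[CH:4][C@H:6]3COC[C@@H:8]3[CH2:1][CH2:5]2)nc1`. On the left, C2 carries a pyridine ring, attached through the ring carbon next to the nitrogen. C2 also holds a terminal methylene, C5, by a double bond, and it is singly bonded to C4, which is double-bonded to C6. So C5, C2, C4 and C6 make up a chain of four carbons with two double bonds, a diene with the pyridine ring on one of its inner carbons. C6 carries the tether: a methylene, the ether oxygen, a second methylene, and then C8. C8 is double-bonded to C1, a terminal methylene, so the other end of the chain is a vinyl group with nothing on it but that tether. One molecule thus holds both reacting parts: the diene at one end, the lone double bond at the other, and three atoms of link between C6 and C8.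

Now count what has to change to reach the right side. C6 and C8 are the two carbons that bear the link, and joining them closes a five-membered ring of C6, a methylene, the oxygen, a methylene and C8. C5 and C1 are the two terminal carbons, and joining them closes a six-membered ring of C2, C4, C6, C8, C1 and C5. Two bonds form, C6-C8 and C5-C1. The one carbon-carbon double bond left in the product lies between C2 and C4, inside the six-membered ring, and the pyridine ring stays on C2.

Each number in a solvent rests on single points at the gas-phase geometries, in electronic energy at B3LYP-D3(BJ)/def2-SVP, and is set against the gas phase; the barrier is counted from the minimum at the reactant end of the path; up to 0.5 kcal/mol counts as about the same. For this closure of both rings the calculation finds a barrier of 17.9 kcal/mol in the gas phase. The ether oxygen keeps both of its carbon-oxygen bonds on the two sides of the arrow. For acetonitrile, the conductor-like model raises the barrier by 0.1 kcal/mol; SMD lowers it by 0.3 kcal/mol: both count as about the same as in the gas phase. For toluene, the conductor-like model leaves the barrier unchanged to the tenth of a kcal/mol; SMD lowers it by 0.2 kcal/mol: both count as about the same as in the gas phase. Between the two solvents in the conductor-like model the barrier differs by 0.1 kcal/mol, which counts as about the same. By charge is meant the IAO charge. The labelled atoms are the six carbons C1, C2, C4, C5, C6 and C8, the four of the diene and the two of the vinyl group, and at them C6-C8 forms, C5-C1 forms, C4-C2 rises to a double bond, C6-C4 drops to a single bond, C2-C5 drops to a single bond and C8-C1 drops to a single bond. At the transition state the labelled atoms bear about as much charge, signs aside, as at the reactant end of the path. Of every 100 steps computed alike whose labelled atoms bear about as much charge, signs aside, at the transition state, acetonitrile in the conductor-like model lowers the barrier in 48, leaves it about the same in 35 and raises it in 17: this step is one of the 35 with about the same barrier; in SMD acetonitrile leaves this step's barrier about the same.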